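`C/[N+:2]([CH2-:3])=[CH:5]\C#N.C/[CH:6]=[CH:1]/C=O>>C[N:2]1[CH2:3][C@H:1](C=O)[C@@H:6](C)[C@@H:5]1C#N`

`C/[N+:2]([CH2-:3])=[CH:5]\C#N.C/[CH:6]=[CH:1]/C#N>>C[N:2]1[CH2:3][C@@H:1](C#N)[C@H:6](C)[C@H:5]1C#N`

The pair shown is made of two reactions of a single class: from left to right as drawn, a 1,3-dipolar cycloaddition of an azomethine ylide to an alkene each time.

Both reactions share one partner on the left-hand side, `C/[N+:2]([CH2-:3])=[CH:5]\C#N`: an ylide whose nitrogen N2 carries a methyl group, the methylene end C3 and a double bond to C5, with a cyano group on C5. The other partner in each reaction is an alkene with the double bond C6-C1 and a methyl group on C6. In the formyl member this alkene is `C/[CH:6]=[CH:1]/C=O`; in the cyano member it is `C/[CH:6]=[CH:1]/C#N`. The right-hand side of each reaction is a single molecule with a five-membered ring of N2, C3, C1, C6 and C5: `C[N:2]1[CH2:3][C@H:1](C=O)[C@@H:6](C)[C@@H:5]1C#N` in the formyl member and `C[N:2]1[CH2:3][C@@H:1](C#N)[C@H:6](C)[C@H:5]1C#N` in the cyano member. Two bonds are new on the right-hand side, C5-C6 and C3-C1. C6-C1 drops to a single bond. The double bond from the nitrogen to the ylide's cyano-bearing carbon is single in the ring, and the formal charges on N2 and C3 are gone. No pair of atoms bonded on the left is parted on the right. The one group that is changed is a formyl group in the formyl member and a cyano group in the cyano member. On both sides it sits on C1, an atom whose bonds change.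

At neither level is a structure relaxed again: reactants and products stand as optimised at B3LYP-D3(BJ)/def2-SVP; neither the kind of energy nor the medium changes: each number is an electronic reaction energy in the gas phase; lower means further towards the negative; at 1.0 kcal/mol or less apart, two reaction energies are too close to call; one definition serves both members: right-hand side less left-hand side, taken between the separate, relaxed molecules of the two sides.

The formyl member has a reaction energy of -51.3 kcal/mol at B3LYP-D3(BJ)/def2-SVP, the cyano member one of -52.8 kcal/mol, so that the cyano member lies 1.5 kcal/mol lower.

Taken at ωB97M-V/def2-TZVP, the reaction energy is -60.3 kcal/mol in the formyl member's case and -61.8 kcal/mol in the cyano member's; the cyano member's reaction energy is the lower of the two, by 1.5 kcal/mol.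

Run the cyano member's reaction forwards and the formyl member's backwards, on paper: the energy of that exchange is the cyano member's reaction energy less the formyl member's.

Putting ωB97M-V/def2-TZVP in place of B3LYP-D3(BJ)/def2-SVP shifts the formyl member's reaction energy by -9.0 kcal/mol and the cyano member's by -9.0 kcal/mol: the difference stays at -1.5 kcal/mol, the same to the tenth.

The count for this class covers 381 pairs built from 354 reactions: one reaction energy shifts by 6.8 kcal/mol and a pair's difference by 0.6 kcal/mol (median sizes); in eight pairs out of ten the difference changes by 1.3 kcal/mol at most; ranking is possible at B3LYP-D3(BJ)/def2-SVP for 298 pairs: at ωB97M-V/def2-TZVP the ranking comes out the same in 265, opposite in 1, too close to call in 32; that count includes this pair.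

For one more pair from the class, take the difference at ωB97M-V/def2-TZVP to be its value at B3LYP-D3(BJ)/def2-SVP: within 1.3 kcal/mol of that value eight times out of ten; the lower member stays the lower in 265 of 298 pairs that can be ranked; single reaction energies are shifted at least twice as much, 6.8 kcal/mol against 0.6 kcal/mol in the median; the counts compare one setting with the other and give no verdict on either level.

The rule holds exactly here: the difference is the same to the tenth at both settings; and the cyano member keeps the lower reaction energy from B3LYP-D3(BJ)/def2-SVP to ωB97M-V/def2-TZVP.

How often such an estimate holds was counted on some computed cases of the class; for further cases it may hold less often.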